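Question: what does "the barrier" mean for the addition of `C=[N+](C)[N-]C(=O)OC` to `C=CC=O`, and which numbers can be quoted for it?

Start from the drawn structures. In `COC(=O)[N-:4][N+:6](C)=[CH2:3]` the methylene carbon C3 is doubly bonded to N6, which carries a formal positive charge and a methyl group. N4 carries the formal negative charge and sits next to the carbonyl of a methyl ester group. In `O=C[CH:2]=[CH2:5]` the terminal methylene C5 is doubly bonded to C2, and C2 bears the aldehyde group. The bonds C3-C5 and N4-C2 form, while C3-N6 drops to a single bond and C5-C2 drops to a single bond. The product `COC(=O)N1[C@@H](C=O)CCN1C` contains a five-membered ring with two neighbouring nitrogen atoms. The transition state is endo, with the aldehyde partner s-cis.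

The forecaster reasoned that polar and orbital terms would both favour bond formation between these partners, so the climb should be low. It reasoned that trading two pi bonds for two sigma bonds should release much energy, and that relief of the charge separation would add to this. The forecaster thought that the ring and the lost conjugation of the aldehyde would take some of that release back.

A convention comes before any value: unless something else is named, an energy here is an electronic energy at ωB97M-V/def2-TZVP on geometries from B3LYP-D3(BJ)/def2-SVP in the gas phase, and a barrier is counted from the separated molecules. For the saddle point the calculation gives a barrier in electronic energy above the separated molecules at ωB97M-V/def2-TZVP//B3LYP-D3(BJ)/def2-SVP in the gas phase that comes to 1.8 kcal/mol. On the height of the climb, the blind forecast of 11.0 kcal/mol for the barrier in electronic energy above the separated molecules at ωB97M-V/def2-TZVP//B3LYP-D3(BJ)/def2-SVP in the gas phase was 9.2 kcal/mol too high. The ring product is reached with a reaction energy in electronic energy between the separate, relaxed molecules of the two sides at ωB97M-V/def2-TZVP//B3LYP-D3(BJ)/def2-SVP in the gas phase that comes to -51.2 kcal/mol. The blind forecast of -38.0 kcal/mol for the reaction energy in electronic energy between the separate, relaxed molecules of the two sides at ωB97M-V/def2-TZVP//B3LYP-D3(BJ)/def2-SVP in the gas phase was 13.2 kcal/mol too high.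

Now the kind of energy is varied for the same saddle point. With vibrations in their ground state included, one finds a barrier in electronic energy with zero-point energy above the separated molecules at ωB97M-V/def2-TZVP//B3LYP-D3(BJ)/def2-SVP in the gas phase that comes to 3.6 kcal/mol. The thermal step leads to a barrier in enthalpy above the separated molecules at ωB97M-V/def2-TZVP//B3LYP-D3(BJ)/def2-SVP in the gas phase that comes to 3.1 kcal/mol. Next comes a barrier in free energy (harmonic, 1 atm) above the separated molecules at ωB97M-V/def2-TZVP//B3LYP-D3(BJ)/def2-SVP in the gas phase that comes to 15.7 kcal/mol. Treating the low modes differently yields a barrier in free energy (low modes after Grimme, 1 atm) above the separated molecules at ωB97M-V/def2-TZVP//B3LYP-D3(BJ)/def2-SVP in the gas phase that comes to 16.5 kcal/mol. The standard state of a free energy for dissolved species is a fixed concentration of one mole per litre for every species, in place of a fixed gas pressure. Applied to the harmonic value, this convention gives a barrier in free energy (harmonic, 1 M) above the separated molecules at ωB97M-V/def2-TZVP//B3LYP-D3(BJ)/def2-SVP in the gas phase that comes to 13.8 kcal/mol.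

Then the level of theory is varied: keeping the structures of the saddle point and of the minima on both sides as B3LYP-D3(BJ)/def2-SVP gave them, the barrier in electronic energy above the separated molecules in the gas phase is -5.7 kcal/mol at B3LYP-D3(BJ)/def2-SVP, -2.2 kcal/mol at M06-2X/6-31G(d), -6.9 kcal/mol at PBE0-D3(BJ)/def2-SVP and 1.8 kcal/mol at ωB97M-V/def2-TZVP. Against the level of the geometries, set against B3LYP-D3(BJ)/def2-SVP, M06-2X/6-31G(d)//B3LYP-D3(BJ)/def2-SVP raises the barrier, counted from the separated molecules, by 3.6 kcal/mol, both in electronic energy in the gas phase. Likewise, set against B3LYP-D3(BJ)/def2-SVP, PBE0-D3(BJ)/def2-SVP//B3LYP-D3(BJ)/def2-SVP lowers the barrier, counted from the separated molecules, by 1.1 kcal/mol, both in electronic energy in the gas phase.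

Finally the medium. Going from the gas phase to the SMD (solvation model based on density) continuum model of toluene at B3LYP-D3(BJ)/def2-SVP, in electronic energy, raises the barrier, counted from the separated molecules, by 1.4 kcal/mol. Going from the gas phase to the SMD (solvation model based on density) continuum model of acetonitrile at B3LYP-D3(BJ)/def2-SVP, in electronic energy, raises the barrier, counted from the separated molecules, by 3.4 kcal/mol.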